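In `O=[C:3]1[CH2:9][CH:2]=[CH:7][C@@H:4](c2c(F)c(F)c(F)c(F)c2F)[O:5]1>>O=[C:3]=[O:5].Fc1c(F)c(F)c(/[CH:4]=[CH:7]/[CH:2]=[CH2:9])c(F)c1F` two bonds have to be broken, C9-C3 and C4-O5, and no pair of atoms that starts out unbonded becomes bonded. The reactant is a six-membered lactone. Its carbonyl carbon C3 bears the unlabelled exocyclic oxygen and is bonded to the ring oxygen O5 and to the methylene carbon C9. C9 is bonded to C2, C2 carries a double bond to C7, and C7 is bonded to C4, which bears one hydrogen and the pentafluorophenyl group and is bonded to O5. Read around the ring from C3, the atoms run C3, C9, C2, C7, C4, O5.

With C9-C3 and C4-O5 broken, the ring falls into two fragments. One is C3 with its two oxygens, and it leaves as carbon dioxide, so O5-C3 rises to a double bond. The other is the chain of four carbons, C9, C2, C7 and C4, which carries the pentafluorophenyl group at C4. In this chain C9-C2 rises to a double bond, C7-C4 rises to a double bond, and C2-C7 drops to a single bond. The drawn product is therefore a diene with a terminal methylene at C9 and a trans double bond between C4 and C7, and the stereocentre drawn at C4 is gone. The bond count balances: the structures on the left have two double bonds outside the aromatic ring, those on the right have four, and these two additional double bonds replace the two single bonds that are lost.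

No structure was relaxed in a solvent: each number there rests on single points at the gas-phase geometries and is set against the gas phase; energies are electronic, at B3LYP-D3(BJ)/def2-SVP, the barrier counted from the minimum at the reactant end of the path; 0.5 kcal/mol or less counts as about the same. For this loss of carbon dioxide the calculation finds a barrier of 33.4 kcal/mol in the gas phase. In the conductor-like model acetonitrile lowers the barrier by 3.4 kcal/mol and toluene lowers it by 1.7 kcal/mol. In SMD acetonitrile lowers the barrier by 2.6 kcal/mol and toluene lowers it by 1.0 kcal/mol. The two continuum models part most for acetonitrile: SMD gives a barrier 0.8 kcal/mol higher than the conductor-like model. By charge is meant the IAO charge. The labelled atoms are, as drawn, the ring atoms of the lactone, C3, C9, C2, C7, C4 and O5; at them C9-C3 and C4-O5 break, C9-C2, C7-C4 and O5-C3 rise to double bonds, and C2-C7 drops to a single bond. At the transition state the labelled atoms bear about as much charge, signs aside, as at the reactant end of the path. Of every 100 steps computed alike whose labelled atoms bear about as much charge, signs aside, at the transition state, acetonitrile in the conductor-like model lowers the barrier in 51, leaves it about the same in 33 and raises it in 16: this step is one of the 51 with the lower barrier; in SMD acetonitrile lowers this step's barrier. For steps of this kind the more reliable ωB97M-V/def2-TZVP puts the gas-phase barrier about 6 kcal/mol higher than B3LYP-D3(BJ)/def2-SVP does, which would make it about 39 kcal/mol for this step.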